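To the forecaster, the reactant `C/N=C(\C)C(C)(C)[C-]=[NH2+]` was an amino-substituted carbene, and it pictured the step as a shift of one group to the neighbouring carbon. The forecaster reasoned that the amino nitrogen should lend its lone pair to the carbene carbon, and it reasoned that this support would make the carbene slow to accept a migrating group. The forecaster thought the migrating imine carbon would be a willing traveller among groups, and it thought the imine double bond could help to bridge the two carbons. The forecaster judged that the conjugated product would lie well below the reactant. Weighing a comfortable carbene against an easy migrating group, one would expect a barrier of middling height. The forecaster argued that an energy-releasing step with much carbene character left should have an early transition state. It reasoned that the new contact would be long there, and that the breaking bond would be stretched only a little beyond a normal single bond.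

What the drawn structures show can be said plainly. In the labelled reactant `C/N=[C:6](\C)[C:3](C)(C)[C-:5]=[NH2+:4]`, the imine carbon C6 is bonded to the quaternary carbon C3, which carries two methyl groups and the carbon C5. C5 is drawn with a negative charge and a double bond to the positively charged N4. In the product `C/N=[C:6](\C)[C:5]([NH2:4])=[C:3](C)C`, C6 is bonded to C5, C5-C3 has become a double bond, and N4 is a plain amino group on C5. So C5-C6 forms and C6-C3 breaks. The three carbons C3, C5 and C6 make up a ring of three atoms at the transition state, with C6 as the bridging corner.

How does that triangle look? The calculation gives C5-C6 at 1.77 Å and C6-C3 at 1.85 Å at the transition state. Before any bond order is quoted, its meaning must be fixed: charges are IAO charges and bond orders are Wiberg bond orders in the IAO basis, at B3LYP-D3(BJ)/def2-SVP on the data set's geometries. For the two sides of the triangle that meet at C6, the calculation gives a bond order of 0.59 for C5-C6 at the transition state and a bond order of 0.52 for C6-C3. On how far each has come: C5-C6 has made 57% of its change in bond order, and C6-C3 has made 46% of its change in bond order. For the pair as one figure, the two forming and breaking bonds have made 51% of their change in bond order on average. The two bonds that flank the carbene carbon come out with a bond order of 1.33 for C5-N4 and a bond order of 1.27 for C5-C3. The calculation also gives a synchronicity of 0.89 at the transition state.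

Now the energies, and a word on convention is due: what follows is electronic energy at B3LYP-D3/TZVP in the gas phase wherever nothing else is named, with each barrier counted from the reactant as the data set optimised it on its own. The RGD1 data set reports no path followed from this saddle point at a DFT level; it assigned the saddle point to this reaction with a trained classifier; the energies, at B3LYP-D3/TZVP, are the set's own, and the bond orders and charges are ours, at B3LYP-D3(BJ)/def2-SVP on the set's geometries. For the forward step the calculation gives a barrier in electronic energy at B3LYP-D3/TZVP in the gas phase (above the reactant as the data set optimised it on its own) that comes to 29.4 kcal/mol. Between the two sides it gives a reaction energy of -36.8 kcal/mol in electronic energy at B3LYP-D3/TZVP in the gas phase (between the molecules of the two sides, each as the data set optimised it on its own). For the way back it gives a reverse barrier of 66.2 kcal/mol in electronic energy at B3LYP-D3/TZVP in the gas phase (above the product as the data set optimised it on its own).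

That leaves the comparison, item by item. On the barrier: the blind forecast of 22.0 kcal/mol for the barrier in electronic energy at B3LYP-D3/TZVP in the gas phase (above the reactant as the data set optimised it on its own) lies 7.4 kcal/mol under the calculated value. On the forming bond: the blind forecast of 2.05 Å for C5-C6 at the transition state is 0.28 Å longer than the calculated value. On the breaking bond: the forecast of 1.75 Å for C6-C3 is 0.10 Å shorter than the calculated value and counts as a hit. On the position of the saddle point: the blind forecast that the transition state would be early does not hold: the saddle point is central.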